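The drawn reaction is `CC[C:8]#[N+:2][O-:3].C[C:9](C(F)(F)F)=[O:6]>>CC[C:8]1=[N:2][O:3][C@@:9](C)(C(F)(F)F)[O:6]1`. An ethyl group sits on C8, which is bonded to N2, and N2 is bonded in turn to O3; N2 carries a formal positive charge and O3 a formal negative one. On the other side, C9 bears a methyl group and a trifluoromethyl group next to its double bond to O6. Partner A is `CC[C:8]#[N+:2][O-:3]`, which bears N2, O3 and C8, and partner B is `C[C:9](=[O:6])C(F)(F)F`, which bears O6 and C9. The step drawn here, read from left to right, is a 1,3-dipolar cycloaddition of a nitrile oxide to a carbonyl group.

The drawing fixes the bookkeeping. Two new bonds form, C8-O6 and O3-C9, and the product is a five-membered ring. O6-C9 drops to a single bond, and the triple bond C8-N2 appears as a double bond in the product. What the drawing leaves open is plain enough. How long are the new bonds at the transition state, and how far has each come? Does charge pass between the partners, and in which direction? What does it cost to bend each partner into shape? How high is the barrier, and where does the step end?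

The charges are IAO charges and the bond orders are of Wiberg's kind, in the IAO basis, at B3LYP-D3(BJ)/def2-SVP. The optimised saddle point has C8-O6 at 2.01 Å and O3-C9 at 2.03 Å at the transition state and a single imaginary frequency of 416i cm-1. Its forming bonds show a C8-O6 bond order of 0.28 at the transition state and an O3-C9 bond order of 0.33. Among the bonds present in the partners, the calculation finds an O6-C9 bond order of 1.54, a C8-N2 bond order of 2.19 and an N2-O3 bond order of 1.29. C8-O6 has covered 27% of the way to its product bond order, and O3-C9 has covered 34% of the way to its product bond order. On average the two forming bonds stand at 30% of their change in bond order, and this is an early transition state. Along the path the bonds change in one stage.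

Which partner gives electrons? Partner A has given up 0.14 e of charge at the transition state, and partner B has taken up 0.14 e of charge at the transition state. The frontier orbitals can be set beside this charge flow: the gap from the HOMO of partner A to the LUMO of partner B at B3LYP-D3(BJ)/def2-SVP, 5.1 eV, is smaller than the gap from the HOMO of partner B to the LUMO of partner A at B3LYP-D3(BJ)/def2-SVP, 8.4 eV.

The energies come next, and unless something else is named, barriers are counted from the complex of the two partners and given in electronic energy, in the gas phase, at ωB97X-D/def2-TZVP//B3LYP-D3(BJ)/def2-SVP. Bending the partners is the cost to examine: the electronic distortion energy of partner A at B3LYP-D3(BJ)/def2-SVP in the gas phase, 24.8 kcal/mol, is larger than that of partner B, 7.6 kcal/mol. Against this cost stands an electronic interaction energy of -28.6 kcal/mol between the two distorted partners at the transition state at B3LYP-D3(BJ)/def2-SVP in the gas phase. For the step itself, the calculation gives a barrier that comes to 16.6 kcal/mol above the complex of the two partners, in electronic energy at ωB97X-D/def2-TZVP//B3LYP-D3(BJ)/def2-SVP in the gas phase. The step ends with a reaction energy that comes to -32.1 kcal/mol between the minima at the two ends of the path, in electronic energy at ωB97X-D/def2-TZVP//B3LYP-D3(BJ)/def2-SVP in the gas phase.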